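Picture the forecaster's first thought on seeing the two molecules: the forecaster pictured a group transfer through a ring of six reacting atoms, with a hydrogen handed across from a methyl group. You can follow that from the drawing. Partner A is `C[C:3]1([CH3:9])N[C:1]1=O`, which bears C1, C3, H9 and C9, and partner B is `[CH2:5]=[N:7]C`, which bears C5 and N7. In the drawn reaction, `C[C:3]1([CH3:9])N[C:1]1=O.C[N:7]=[CH2:5]>>C[NH:7][CH2:5][C:1](=O)N[C:3](C)=[CH2:9]`, a three-membered ring opens. C3-C1 breaks and C9-H9 breaks. C5-C1 forms and N7-H9 forms.

What would such a step cost? The forecaster reasoned that opening the small ring and gaining an open amide should help the reaction along. It reasoned also that a methyl carbon-hydrogen bond and a carbon-carbon bond would have to be given up in the same step, and that the imine carbon would have to attack a carbonyl carbon. The forecaster concluded that the barrier should reflect both demands, and its guessed value weighed the help against them.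

Where would the hydrogen sit? The forecaster thought that the methyl carbon and the imine nitrogen would pull on it with comparable demand. It expected H9 to lie roughly midway between C9 and N7, with the same stretched length guessed for either bond. And the look of the saddle point as a whole? The forecaster reasoned that the ring opening would help at the start while the hydrogen transfer should be balanced, and it guessed a central transition state.

Now follow the hydrogen in the optimised structures. It starts with C9-H9 at 1.10 Å at the reactant end of the path. At the saddle point you find C9-H9 at 1.24 Å at the transition state. For this bond, the forecast of 1.35 Å for C9-H9 came out 0.11 Å too long, which counts as a hit. On the other side of the hydrogen the calculation has N7-H9 at 1.45 Å, on the way to N7-H9 at 1.02 Å at the product end of the path. The blind forecast of 1.35 Å for N7-H9 at the transition state came out 0.10 Å too short, which counts as a hit.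

What of the two carbon-carbon bonds? The ring bond begins with C3-C1 at 1.48 Å at the reactant end of the path, and the saddle point shows C3-C1 at 1.99 Å at the transition state beside C5-C1 at 2.21 Å.

How far have the bonds come? You need a yardstick here: the bond orders are of Wiberg's kind, in the IAO basis and the charges are IAO charges, at B3LYP-D3(BJ)/def2-SVP. By that yardstick C3-C1 has made 58% of its change in bond order at the transition state, and C9-H9 has made 39% of its change in bond order. On the forming side, C5-C1 has made 35% of its change in bond order, and N7-H9 has made 34% of its change in bond order. Over the set, the four forming and breaking bonds have made 42% of their change in bond order on average. Regarding the position of the saddle point, the blind forecast that the transition state would be central holds: the transition state is central.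

How high is the climb? A word on bookkeeping: barriers are counted from the separated molecules; unless something else is named they are given in electronic energy, in the gas phase, at M06-2X/def2-TZVP//B3LYP-D3(BJ)/def2-SVP. At the level of the geometry, the 48.5 kcal/mol of electronic energy to distort partner A, the 7.8 kcal/mol of electronic energy to distort partner B and the electronic interaction energy of -14.6 kcal/mol between them add up to the barrier of 41.7 kcal/mol in electronic energy above the separated molecules at B3LYP-D3(BJ)/def2-SVP in the gas phase. The energy refined on that geometry comes out as a barrier of 52.5 kcal/mol in electronic energy above the separated molecules at M06-2X/def2-TZVP//B3LYP-D3(BJ)/def2-SVP in the gas phase. Against this number, the blind forecast of 35.0 kcal/mol for the barrier in electronic energy above the separated molecules at M06-2X/def2-TZVP//B3LYP-D3(BJ)/def2-SVP in the gas phase came out 17.5 kcal/mol too low.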